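What happens to the atoms in this step, and what margin should I keep when I estimate the barrier of a further step like it?

Let us begin with the drawing: `C/C(=[C-:9]\N)[N@H+:7](N)[CH:2](C)C>>C/C(=[C:9](\N)[CH:2](C)C)[NH:7]N`. The bonds that change in this step: a carbon-carbon bond forms and a carbon-nitrogen bond breaks; the members of its class, steps that start from one molecule, drawn from a public data set and recomputed here, share this pattern. In the steps of one class the same bonds change and the same ones share an atom; the members have at most 10 non-hydrogen atoms.

Now look at the groups on the reacting atoms. C9 is one end of a carbon-carbon double bond; it bears an amino group and the formal negative charge. The other end of that double bond bears a methyl group and N7, so a single carbon stands between N7 and C9. N7 carries the formal positive charge and has four substituents: that carbon, one hydrogen, a second nitrogen in the form of an amino group, and C2. C2 is the central carbon of an isopropyl group, with one hydrogen and two methyl groups on it. The two atoms that carry the formal charges, N7 and C9, are the two atoms that exchange C2: C2-N7 breaks and C2-C9 forms. The product has no formal charges. Its new bond, C2-C9, puts the isopropyl group on C9, which now bears that group and the amino group, while N7 now bears one hydrogen, its amino group and the carbon of the double bond.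

Measured from the minimum at the reactant end of the path, the two barriers share one level, B3LYP-D3(BJ)/def2-SVP in the gas phase, which also gave geometries and harmonic frequencies; in this class one molecule passes through the saddle point. Zero-point energy is what a molecule's vibrations keep at absolute zero; a barrier takes in its change from starting point to saddle point. A correction of -2.5 kcal/mol leads from this step's barrier of 37.6 kcal/mol in electronic energy to 35.1 kcal/mol with zero-point energy. Among 135 steps of this class the correction runs from -2.8 kcal/mol to -1.0 kcal/mol in four cases of five, with -1.7 kcal/mol as its median; the step told here lies inside that range. Taking 1.7 kcal/mol off the electronic barrier of each of these steps gave the one with zero-point energy to within 1.1 kcal/mol in at least four cases in five: the margin to keep. For this step the median correction gives 35.9 kcal/mol, the computed barrier 35.1 kcal/mol: a gap of 0.8 kcal/mol, inside the margin.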